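Notes to self, one step: `c1cc(cc(n1)C(F)F)[CH2:7]c1ccc(Cl)cc1.c1ccc2C([N:1](C(c2c1)=O)[O:9])=O>>c1cnc(C(F)F)cc1[CH:7]c1ccc(cc1)Cl.c1cccc2C(=O)[N:1]([OH:9])C(c12)=O`. First thought on seeing the structures: the forecaster reasoned that the electrophilic oxygen radical O9 would abstract H7 from the doubly benzylic carbon C7. The forecaster saw the structures, the bonds that change, the method and the questions, and no number. Read left to right, the step is a hydrogen atom transfer to the phthalimide N-oxyl radical.

The forecaster argued that C7-H7 would be weak because the resulting radical would spread into two aromatic rings. It reasoned that the new H7-O9 bond would be only moderately strong for a stabilised radical of this type. The forecaster expected the substituents to work slightly against the step. It reasoned that an electrophilic oxyl would want an electron-rich hydrogen donor with some charge transfer toward oxygen at the saddle point. The forecaster argued that the difluoromethyl group on the pyridine and the chlorine on the other ring would leave C7 rather electron-poor and would reduce that polar help. The forecaster judged that the two rings could not lie fully coplanar, so only part of the radical stabilisation should be felt at the saddle point. It reasoned that loss of zero-point energy in the stretching mode would trim the barrier, and that tightening of the pair would add back a little entropy cost.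

For the lengths the forecaster assumed that a transfer between carbon and oxygen would stretch each bond roughly symmetrically. The forecaster expected H7-O9 to stay the shorter of the two in absolute length, since an oxygen-hydrogen bond should be intrinsically shorter. It argued that oxyl radicals of this type would hold H7 somewhat closer to O9.

Now the calculation. The zero is the complex of the two partners, with gas-phase free energy (1 atm, 298 K, Grimme's treatment of low modes). Both energies and geometries are those of OrbMol v2, a neural network potential. The potential was trained to match ωB97M-V with def2-TZVPD. Electronic energies were corrected by a small network trained on like steps at the potential's target DFT level.

The hydrogen transfer costs an 18.8 kcal/mol barrier. The blind guess of 11.0 kcal/mol for the barrier turned out 7.8 kcal/mol too low. The step as a whole carries a reaction energy that comes to 3.4 kcal/mol from one end of the path to the other, where the products stay together as one complex. Only one starting arrangement and conformer of the partners was followed.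

Next the geometry, beginning with the bond beside the radical oxygen: N1-O9 shows N1-O9 measuring 1.25 Å at the reactant end of the path, an N1-O9 distance of 1.31 Å in the transition state and an N1-O9 distance of 1.37 Å at the path's product end. On the carbon side I note C7-H7 of length 1.09 Å at the reactant end of the path and a C7-H7 distance of 1.32 Å in the transition structure. The forecast of 1.31 Å for C7-H7 ended up 0.01 Å too short. On the oxygen side the optimised structures give H7-O9 measuring 0.97 Å at the path's end and an H7-O9 distance of 1.24 Å in the transition structure. The guess of 1.20 Å for H7-O9 came out 0.04 Å too short. Thermal terms were taken from the potential without the correction.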